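Start with what is drawn. The nitrone `c1ccc([N+:2](=[CH2:5])[O-:4])cc1` has a phenyl ring on N2, a formally negative O4 bonded to N2, and a bare methylene end at C5, with two hydrogens and no other group. The alkyne `Clc1cccc([C:3]#[CH:9])c1` has two clearly different ends: C3 carries the chlorophenyl ring, with the chlorine meta to the triple bond, and C9 carries only a hydrogen. The two ends of the nitrone, C5 and O4, can meet the two ends of the alkyne in two ways, and each way gives its own ring.

The first way is the substituted carbon at carbon path, `c1ccc([N+:2](=[CH2:5])[O-:4])cc1.Clc1cccc([C:3]#[CH:9])c1>>Clc1cccc([C:3]2=[CH:9][O:4][N:2](c3ccccc3)[CH2:5]2)c1`: C5-C3 forms and O4-C9 forms, and the product is `Clc1cccc(C2=CON(c3ccccc3)C2)c1`. The second way is the substituted carbon at oxygen path, `c1ccc([N+:2](=[CH2:5])[O-:4])cc1.Clc1cccc([C:3]#[CH:9])c1>>Clc1cccc([C:3]2=[CH:9][CH2:5][N:2](c3ccccc3)[O:4]2)c1`: C5-C9 forms and O4-C3 forms, giving `Clc1cccc([C:3]2=[CH:9][CH2:5][N:2](c3ccccc3)[O:4]2)c1`. Both products hold a five-membered ring with N2 bonded to O4, and in both C5-N2 drops to a single bond and C3-C9 drops from a triple to a double bond. The aryl-bearing carbon sits next to the methylene carbon in the first product and next to the ring oxygen in the second.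

The forecaster reasoned that the carbon-carbon bond would run ahead of the carbon-oxygen bond. If C5 bonded to C9, the lagging C3 would carry developing radical or cationic character, and that character would spread into the chlorophenyl ring. If C5 bonded to C3, the same character would sit on C9 with nothing to stabilise it. The forecaster thought that O4 would be the nucleophilic end of the nitrone and would pair naturally with the aryl-bearing C3. The forecaster expected that the substituted carbon at oxygen path would have the lower barrier. It reasoned that the bare C5 would limit the gap, and it guessed a size for that gap.

A word on the energies first: here the level is ωB97M-V/def2-TZVP//B3LYP-D3(BJ)/def2-SVP in the gas phase, energies are told in electronic energy and a barrier is measured from the separated molecules, save where something else is named. The blind forecast that the substituted carbon at oxygen path would have the lower barrier holds: the barrier in electronic energy above the separated molecules at ωB97M-V/def2-TZVP//B3LYP-D3(BJ)/def2-SVP in the gas phase on the substituted carbon at oxygen path, 9.0 kcal/mol, is lower than that on the substituted carbon at carbon path, 10.3 kcal/mol. On the size of the gap, the blind forecast of 2.5 kcal/mol for the gap by which the substituted carbon at oxygen path would lie below the other, both barriers taken in electronic energy above the separated molecules at ωB97M-V/def2-TZVP//B3LYP-D3(BJ)/def2-SVP in the gas phase, came out 1.2 kcal/mol too large, which counts as a hit. Side by side, the barrier in electronic energy above the separated molecules at ωB97M-V/def2-TZVP//B3LYP-D3(BJ)/def2-SVP in the gas phase of the substituted carbon at oxygen path lies 1.3 kcal/mol below that of the substituted carbon at carbon path, and the substituted carbon at oxygen path is favoured over the substituted carbon at carbon path, of the paths computed.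

What do the two transition states look like? Both have the reacting atoms in a ring of five atoms. The first one has 2.26 Å for C5-C3 and 2.06 Å for O4-C9 at the transition state of the substituted carbon at carbon path. Distances alone leave open how much bonding is there, and for that the bond orders are of Wiberg's kind, in the IAO basis, at B3LYP-D3(BJ)/def2-SVP. Read that way, C5-C3 has made 30% of its change in bond order at the transition state of the substituted carbon at carbon path, and O4-C9 has made 31% of its change in bond order. At the transition state of the substituted carbon at carbon path, O4-C9 and C5-C3 are about equally far along.

The other transition state has 2.15 Å for C5-C9 and 2.35 Å for O4-C3 at the transition state of the substituted carbon at oxygen path. In bond order, C5-C9 has made 35% of its change in bond order, and O4-C3 has made 19% of its change in bond order. At the transition state of the substituted carbon at oxygen path, C5-C9 is further along than O4-C3. One line covers the position of both on the way to product: the transition state is early in both paths.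

Now the two rings themselves, which differ in where the aryl group sits. The reaction energy in electronic energy between the separate, relaxed molecules of the two sides at ωB97M-V/def2-TZVP//B3LYP-D3(BJ)/def2-SVP in the gas phase on the substituted carbon at carbon path, -53.4 kcal/mol, is higher than that on the substituted carbon at oxygen path, -54.5 kcal/mol. Last, the barriers again at the level used for the geometries: the barrier in electronic energy above the separated molecules at B3LYP-D3(BJ)/def2-SVP in the gas phase on the substituted carbon at oxygen path, 3.2 kcal/mol, is lower than that on the substituted carbon at carbon path, 5.5 kcal/mol.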